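`FC(F)(F)[C:9]#[N+:7][O-:8].CC[C:3](C)=[S:4]>>CC[C@:3]1(C)[O:8][N:7]=[C:9](C(F)(F)F)[S:4]1`

`[CH:9]#[N+:7][O-:8].CC[C:3](C)=[S:4]>>CC[C@@:3]1(C)[O:8][N:7]=[CH:9][S:4]1`

Read from left to right, both reactions drawn here are of one class: each is a 1,3-dipolar cycloaddition of a nitrile oxide to a thiocarbonyl group.

The trifluoromethyl member and the hydrogen member start from the same thiocarbonyl compound: C3 carries a methyl group and an ethyl group and is double-bonded to S4. Its partner in each reaction is a nitrile oxide, a chain of three atoms, C9, N7 and O8, with a triple bond C9-N7, a positive charge on N7 and a negative charge on O8. The two ends of that chain add across the thiocarbonyl group: the new bond C9-S4 forms, and the new bond O8-C3 forms. No bond breaks as drawn. S4-C3 drops to a single bond, and C9-N7 is drawn as a double bond in the product. The one change between the members is the group on C9: a trifluoromethyl group in the trifluoromethyl member, a hydrogen atom in the hydrogen member. That group sits directly on a reacting atom, the carbon that takes on the new bond to S4. Each product is a neutral ring of five atoms, running C3, O8, N7, C9, S4 and back to C3. The methyl and ethyl groups stay on C3, which now holds both O8 and S4.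

A gap is called only where it is larger than 1.0 kcal/mol; the zero of both barriers is the separated molecules; all barriers here are electronic energies in the gas phase; the geometries come from B3LYP-D3(BJ)/def2-SVP for both levels.

The trifluoromethyl member comes to a barrier of 6.1 kcal/mol at M06-2X/def2-TZVP, the hydrogen member to one of 7.5 kcal/mol; the gap is 1.4 kcal/mol, and the lower barrier is the trifluoromethyl member's.

The barriers at ωB97M-V/def2-TZVP are 4.6 kcal/mol for the trifluoromethyl member and 5.7 kcal/mol for the hydrogen member; the gap is 1.1 kcal/mol, and the lower barrier is the trifluoromethyl member's.

Going from M06-2X/def2-TZVP to ωB97M-V/def2-TZVP, the barrier of the trifluoromethyl member moves by -1.5 kcal/mol, that of the hydrogen member by -1.8 kcal/mol; with its sign, as the hydrogen member's barrier less the trifluoromethyl member's, the gap reads +1.4 kcal/mol and then +1.1 kcal/mol: a move of 0.3 kcal/mol.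

Across 50 counted pairs of 46 reactions in this class, the sizes of the moves have these medians: 2.2 kcal/mol for a barrier, 0.3 kcal/mol for a gap; for eight of ten gaps the move is 0.7 kcal/mol or less; 31 of the pairs have a gap that is called at M06-2X/def2-TZVP: at ωB97M-V/def2-TZVP the order is kept in 31 of these, turned round in none and too close to call in none; this pair is one of those counted.

Turning to a further pair of the class, the gap at ωB97M-V/def2-TZVP is estimated as the gap at M06-2X/def2-TZVP, plus or minus 0.7 kcal/mol in eight cases of ten; against a gap's 0.3 kcal/mol, a barrier's own median move is 2.2 kcal/mol: twice as much or more; these numbers leave aside how near either level comes to the truth.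

The gap of this pair moves by 0.3 kcal/mol, which lies within the 0.7 kcal/mol of eight in ten; and the order stands: the lower barrier is the trifluoromethyl member's at M06-2X/def2-TZVP and at ωB97M-V/def2-TZVP.

How often such an estimate holds was counted on some computed cases of the class; for further cases it may hold less often.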